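Let us start with what the forecaster has on the board and what stays hidden. Visible are the two drawn reactants, the drawn product, the list of bonds that change, and the method. Hidden is every number. We name the molecules as follows: partner A is `[CH2:8]=[CH:1]/[CH:9]=[CH:5]/OC(C)=O`, which bears C1, C5, C8 and C9, and partner B is `C=C[CH:2]=[O:3]`, which bears C2 and O3. In the drawings the acetoxy group sits on C5, at one end of the four-carbon chain that runs C5, C9, C1, C8. The vinyl group sits on C2 and is still a vinyl group in the product. C8-C2 forms and C5-O3 forms, so a six-membered ring with one oxygen closes. In the same step C1-C9 rises to a double bond.

Now the reasoning from the structures alone. The forecaster reasoned that the oxygen on C5 would feed its lone pair into the chain, so that the filled frontier orbital should weigh on the remote end, C8. It pictured C2 as the electrophilic end of the carbonyl group, with an empty orbital that the vinyl group should enlarge. The best pairing, the forecaster argued, should be C8 with C2, and that contact was expected to be short at the saddle point. The contact of C5 with O3 was expected to stay long there. For the energy, the forecaster thought that a carbonyl group without acid should react reluctantly with a carbon chain of this kind. It reasoned that the acetoxy group and the conjugation in the aldehyde would each ease the climb, and it guessed a barrier on that balance. With one contact tight and the other open, the forecaster judged that the geometry as a whole should sit midway, and it guessed a central transition state.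

We turn to the calculated saddle point, where the reacting atoms form a ring of six atoms in the endo arrangement, and we begin with geometry. The optimised structure has C8-C2 measuring 2.05 Å at the transition state. For this carbon-carbon contact, the forecast of 2.02 Å for C8-C2 came out 0.03 Å too short, which counts as a hit. Across the ring we find C5-O3 measuring 1.99 Å. The forecast of 2.55 Å for C5-O3 came out 0.56 Å too long.

How far have the bonds come? A word on definitions: bond orders are Wiberg bond orders in the IAO basis and charges are IAO charges, at B3LYP-D3(BJ)/def2-SVP. In these terms C8-C2 has made 47% of its change in bond order at the transition state, and C5-O3 has made 35% of its change in bond order. We can also note that on average the two forming bonds stand at 41% of their change in bond order. On the place of the saddle point along the path, the blind forecast that the transition state would be central holds: this is a central transition state.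

That leaves the energy. Our convention: energies are given in electronic energy at PBE0-D3(BJ)/def2-TZVP//B3LYP-D3(BJ)/def2-SVP in the gas phase, unless something else is named, and a barrier is counted from the separated molecules. The calculation arrives at a barrier in electronic energy above the separated molecules at PBE0-D3(BJ)/def2-TZVP//B3LYP-D3(BJ)/def2-SVP in the gas phase that comes to 18.6 kcal/mol. Set against that number, the blind forecast of 24.0 kcal/mol for the barrier in electronic energy above the separated molecules at PBE0-D3(BJ)/def2-TZVP//B3LYP-D3(BJ)/def2-SVP in the gas phase came out 5.4 kcal/mol too high.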